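Start with what you can read straight off the drawing: `CC(N)[C:5](=[O:1])[CH:7](C)[OH:4]>>CC(N)[CH:5]([OH:1])[C:7](C)=[O:4]`. On the left, C5 is the carbonyl carbon, with O1 double-bonded to it. One neighbour of C5 is a carbon that bears a methyl group and an amino group. The other neighbour is C7, and C7 bears a methyl group, the hydrogen H7 and the hydroxyl oxygen O4, which in turn holds H4. So the ketone and the alcohol sit on adjacent carbons. Now compare the right side. C5 is the alcohol carbon, with the former H7 on it and the former H4 on O1, while C7 is the carbonyl carbon with O4. The carbon with the amino group stays on C5 and the methyl group stays on C7.

Which bonds have to change? Two bonds form, C5-H7 and O1-H4. Two bonds break, C7-H7 and O4-H4. C7-O4 rises to a double bond and C5-O1 drops to a single bond. Count the atoms involved, C5, H7, C7, O4, H4 and O1, and you have the ring of six atoms that the reacting atoms form at the transition state.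

What would a forecaster expect from the structures alone? The forecaster reasoned that H7 would move as a hydride from C7 to C5 while H4 would move as a proton from O4 to O1. The forecaster argued that the move of H4 would cost little and would come first. It reasoned that the resulting polarization would be what allows the hydride shift. So the proton transfer was expected to run ahead of the hydride transfer. The forecaster expected both moves to complete in one continuous motion through a single transition state. The forecaster reasoned that the ketone and the alcohol would merely trade places along the backbone. It expected the two ends of the path to lie close in energy. That should put the transition state roughly midway between them. The forecaster argued that the hydride would have to pass a tight, partly charge-separated transition state with no base at hand to support it. It judged the height of the barrier from that tight passage.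

Now to the calculation. The level is B3LYP-D3(BJ)/def2-SVP in the gas phase and the energies are given in electronic energy, unless something else is named; a barrier is counted from the minimum at the reactant end of the path. By bond order is meant the Wiberg bond order in the IAO basis, by charge the IAO charge.

Your eye belongs on the four bonds to hydrogen: the two that form and the two that break. Watch how far each hydrogen stands from the atom it is leaving and from the atom it is heading for. 24% into the stretch of the path in which the bonds change, the electronic energy at B3LYP-D3(BJ)/def2-SVP in the gas phase stands at 23.3 kcal/mol above the minimum at the reactant end of the path; C5-H7 is 1.65 Å long (bond order 0.12), O1-H4 is 1.69 Å long (0.12), C7-H7 is 1.21 Å long (0.72), O4-H4 is 0.99 Å long (0.74).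

How high is the summit of the path? The climb comes out as a barrier of 38.8 kcal/mol in electronic energy above the minimum at the reactant end of the path at B3LYP-D3(BJ)/def2-SVP in the gas phase. Beside it stands a barrier of 41.4 kcal/mol in electronic energy above the minimum at the reactant end of the path at ωB97M-V/def2-TZVP//B3LYP-D3(BJ)/def2-SVP in the gas phase. On the height, the blind forecast of 42.0 kcal/mol for the barrier in electronic energy above the minimum at the reactant end of the path at B3LYP-D3(BJ)/def2-SVP in the gas phase lies 3.2 kcal/mol over the calculated value.

Where does that summit lie along the stretch? The transition state comes at 52% of the stretch of the path in which the bonds change. The blind forecast that the transition state would be central holds: judged by how far the bond changes have come, the transition state is central. Next, ask what the four bonds to hydrogen are doing at that summit. At the transition state, O4-H4 is less advanced than C7-H7, and O4-H4 and O1-H4 are about equally far along at the transition state.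

Do the bonds change together or one after the other? Take C7-H7 and set it beside the two bonds to H4. Along the path C7-H7 changes before O1-H4, and along the path C7-H7 changes before O4-H4. Along the path O4-H4 and O1-H4 change together. In numbers, C7-H7 is half changed at 43% of the stretch of the path in which the bonds change, and O4-H4 is half changed at 67% of that stretch. Judged by these breaking bonds, the forecast that the proton transfer would run ahead of the hydride transfer does not hold. On the matter of sequence, the blind forecast that O4-H4 would change before C5-H7 along the path stays open: the calculation does not settle it. And the shape of the whole path? The forecast that the path would run in one stage holds: the path runs in one stage.

Now go to the far side of the stretch and look at the same four bonds once more. Which hydrogen sits where by then? 98% into the stretch of the path in which the bonds change, the electronic energy at B3LYP-D3(BJ)/def2-SVP in the gas phase stands at 8.5 kcal/mol above the minimum at the reactant end of the path; C5-H7 is 1.12 Å long (bond order 0.85), O1-H4 is 1.00 Å long (0.75), C7-H7 is 1.93 Å long (0.03), O4-H4 is 1.66 Å long (0.12). The point at 98% of that stretch is not the path's end: its energy stands 10.1 kcal/mol above the minimum at the product end of the path. The calculation gives a -1.6 kcal/mol reaction energy in electronic energy between the minima at the two ends of the path at B3LYP-D3(BJ)/def2-SVP in the gas phase.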